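In `CC[C:3]#[N+:2][N-:5]C.c1cncc([C:8]#[CH:9])c1>>CC[c:3]1[n:2][n:5](C)[c:8](-c2cccnc2)[cH:9]1`, an ethyl group sits on C3, a methyl group sits on N5, and a pyridine ring sits on C8, while C9 carries one hydrogen. N2 stands between C3 and N5 and bears no group. Partner A is `CC[C:3]#[N+:2][N-:5]C`, which bears N2, C3 and N5, and partner B is `[CH:9]#[C:8]c1cccnc1`, which bears C8 and C9.

The step drawn here, read from left to right, is a 1,3-dipolar cycloaddition of a nitrile imine to an alkyne.

Which bonds have to form? C3-C9 and N5-C8 are the two new bonds, and they close a ring of five atoms: C3, N2, N5, C8 and C9. No bond breaks in the drawing.

What should the approach look like? The forecaster reasoned that C3 would be the nucleophilic end of the dipole. It reasoned that C9 would be the open carbon with the larger coefficient in the empty orbital of the alkyne. The forecaster expected C3-C9 to be distinctly shorter and further along than N5-C8 at the transition state. It thought that the linear alkyne and the linear dipole would hold both distances on the long side. The forecaster argued that the reactive dipole and the activated alkyne would decide the height of the barrier, and it expected a cost for bending both partners on top.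

How far apart are the reacting atoms at the saddle point? The optimised structure has C3-C9 at 2.32 Å and N5-C8 at 2.55 Å at the transition state. The forecast of 2.20 Å for C3-C9 came out 0.12 Å too short, which counts as a hit. The forecast of 2.42 Å for N5-C8 came out 0.13 Å too short, which counts as a hit. For comparison, the product has a C3-C9 distance of 1.42 Å at the product end of the path and an N5-C8 distance of 1.37 Å.

How far have the bonds come by then? Charges are IAO charges and bond orders are Wiberg bond orders in the IAO basis, at B3LYP-D3(BJ)/def2-SVP. Along the path the bonds change in one stage. The calculation finds a C3-C9 bond order of 0.23 at the transition state and an N5-C8 bond order of 0.14. Within the partners, the same structure has a C3-N2 bond order of 2.10, an N2-N5 bond order of 1.47 and a C9-C8 bond order of 2.60. C3-C9 has made 17% of its change in bond order, and N5-C8 has made 11% of its change in bond order. The two forming bonds have made 14% of their change in bond order on average, and the transition state is early. As to the relative progress of the two new bonds, the blind forecast that C3-C9 would be further along than N5-C8 at the transition state has the numbers leaning in its favour: they put C3-C9 ahead, though not by enough on every measure for a firm call.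

Which way does charge move between the partners? Partner A has given up 0.10 e of charge at the transition state, and partner B has taken up 0.10 e of charge at the transition state. On the orbital side, the gap from the HOMO of partner B to the LUMO of partner A at B3LYP-D3(BJ)/def2-SVP, 6.7 eV, is larger than the gap from the HOMO of partner A to the LUMO of partner B at B3LYP-D3(BJ)/def2-SVP, 4.2 eV.

What does it cost to reach this geometry? Energies are given in electronic energy at ωB97M-V/def2-TZVP//B3LYP-D3(BJ)/def2-SVP in the gas phase and a barrier is counted from the complex of the two partners, unless something else is named. Partner A takes on an electronic distortion energy of partner A of 7.9 kcal/mol at B3LYP-D3(BJ)/def2-SVP in the gas phase. Partner B takes on an electronic distortion energy of partner B of 4.6 kcal/mol at B3LYP-D3(BJ)/def2-SVP in the gas phase. Between the two stands an electronic interaction energy of -11.3 kcal/mol between the two distorted partners at the transition state at B3LYP-D3(BJ)/def2-SVP in the gas phase.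

How high is the pass itself? The step has a barrier that comes to 10.0 kcal/mol above the complex of the two partners, in electronic energy at ωB97M-V/def2-TZVP//B3LYP-D3(BJ)/def2-SVP in the gas phase. The blind forecast of 13.0 kcal/mol for the barrier in electronic energy above the complex of the two partners at ωB97M-V/def2-TZVP//B3LYP-D3(BJ)/def2-SVP in the gas phase came out 3.0 kcal/mol too high.

Where does the step end? The path closes with a reaction energy that comes to -107.6 kcal/mol between the minima at the two ends of the path, in electronic energy at ωB97M-V/def2-TZVP//B3LYP-D3(BJ)/def2-SVP in the gas phase.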